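`CC(=O)O[C:4]1=[CH:1][CH2:6][C:3](=O)[O:5][CH2:9]1`

Bonds to account for: in this step C6-C3 breaks and C9-O5 breaks, and both are ring bonds of the reactant. The other changes are changes of order in the same step: C6-C1 rises to a double bond, C4-C9 rises to a double bond, O5-C3 rises to a double bond, and C1-C4 drops to a single bond.

The reactant is `CC(=O)OC1=CCC(=O)OC1`, with labels `CC(=O)O[C:4]1=[CH:1][CH2:6][C:3](=O)[O:5][CH2:9]1`. Walking round the ring: C4, C1, C6, C3, O5, C9, then back to C4. That makes a six-membered ring of five carbons and one oxygen. C4 and C1 are joined by the ring's one carbon-carbon double bond, and C1 carries one hydrogen. C6 is a methylene carbon between C1 and C3. C3 is the carbonyl carbon of a cyclic ester: it holds a carbonyl oxygen outside the ring and is bonded to the ring oxygen O5. C9 is the other methylene carbon, between O5 and C4.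

The one substituent is an acetoxy group on C4, attached through its ester oxygen, so it sits on an atom of the ring double bond, with C1 and C9 as neighbours. The acetoxy group's own bonds stay as drawn.

Two molecules come out. C3 departs with O5 and its carbonyl oxygen as carbon dioxide, `O=C=O`, labelled `O=[C:3]=[O:5]`. The four carbons C9, C4, C1 and C6 stay joined as an open chain, the diene `C=CC(=C)OC(C)=O`, labelled `CC(=O)O[C:4]([CH:1]=[CH2:6])=[CH2:9]`. C9 and C6 are its two methylene ends, C1 keeps its one hydrogen, and C4, an inner carbon of the diene, still carries the acetoxy group.

34 reactions that we have computed ourselves make up a card of this reaction's class: each, as drawn, a retro-hetero-Diels-Alder loss of carbon dioxide from a 3,6-dihydro-2-pyranone to a diene, each with a path that joins its two ends; all of them start from a 3,6-dihydro-2-pyranone with a group at position 5. Energies are electronic energies at ωB97M-V/def2-TZVP//B3LYP-D3(BJ)/def2-SVP in the gas phase; a barrier counts from the minimum at the reactant end of the path. The card's barriers have a median of 46.3 kcal/mol; eight of ten lie between 44.6 kcal/mol and 47.2 kcal/mol. As an estimate for a member left out, the median of the others has a mean absolute error of 0.8 kcal/mol; for 85% of the members it lies within two kcal/mol. Made without this reaction, the estimate is 46.3 kcal/mol. Computed for this reaction itself, the barrier is 47.3 kcal/mol. This barrier lies at the upper edge of the span in which eight of ten of the card's barriers lie. The estimate came out 1.0 kcal/mol too low, a miss about as large as the card's mean error of 0.8 kcal/mol. At the saddle point, C6-C3: between 1.77 Å and 1.82 Å in eight of ten of the card's reactions, 1.79 Å by the card's estimate, 1.78 Å in the calculation; C9-O5: between 2.13 Å and 2.18 Å in eight of ten of the card's reactions, 2.16 Å by the card's estimate, 2.18 Å in the calculation. By how far its bonds have changed, this is a central transition state.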